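`COC(OC)/[CH:7]=[CH:8]/[CH2:5][SiH2:2]C`

Si2-C5 has to break and Si2-C7 has to form, as drawn here: `COC(OC)/[CH:7]=[CH:8]/[CH2:5][SiH2:2]C>>COC(OC)[C@@H:7]([CH:8]=[CH2:5])[SiH2:2]C`. The step drawn here, read from left to right, is a 1,3-silyl shift of an allylsilane. The silicon carries a methyl group and two hydrogens, and it starts out on the methylene carbon C5. C5 is joined to C8, and C8 is double-bonded to C7. C7 also carries the carbon with the two methoxy groups, and in the product it holds the silicon. C8 stands between the two carbons that trade places on silicon. The carbon chain has to change as well: C5-C8 rises to a double bond and C8-C7 drops to a single bond.

That leaves several open questions. How long are the two silicon-carbon bonds at the saddle point? How far has each one come? Where does the saddle point lie between the two ends, and how high is it?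

The two ends of the path give Si2-C5 measuring 1.91 Å at the reactant end of the path and Si2-C7 measuring 1.92 Å at the product end of the path. The saddle point, with a single imaginary frequency of 400i cm-1, has lengths of 2.34 Å for Si2-C7 and 2.35 Å for Si2-C5 at the transition state.

To judge progress, note that bond orders are Wiberg bond orders in the IAO basis and charges are IAO charges, at B3LYP-D3(BJ)/def2-SVP. The silicon bonds show a bond order of 0.25 for Si2-C7 at the transition state and a bond order of 0.25 for Si2-C5. Which of the two has moved further from its starting value? Si2-C7 stands at 28% of its change in bond order, while Si2-C5 stands at 75% of its change in bond order. At the transition state, Si2-C5 is further along than Si2-C7. On average the two forming and breaking bonds stand at 51% of their change in bond order at the transition state, and the transition state is central. In the carbon chain, the saddle point has a bond order of 1.32 for C5-C8 at the transition state and a bond order of 1.27 for C8-C7. The path runs in one stage.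

And what happens to the charges on the silicon and on the carbon receiving it? Si2 goes from a charge of 0.80 e on Si2 at the reactant end of the path to a charge of 0.91 e on Si2 at the transition state. C7 goes from a charge of -0.18 e on C7 at the reactant end of the path to a charge of -0.32 e on C7 at the transition state.

Now for the energy. For what comes next, the level is ωB97M-V/def2-TZVP//B3LYP-D3(BJ)/def2-SVP in the gas phase and the energies are given in electronic energy, unless something else is named; a barrier is counted from the reactant at its lowest located minimum. The climb comes out as a barrier of 48.4 kcal/mol at ωB97M-V/def2-TZVP//B3LYP-D3(BJ)/def2-SVP in the gas phase, in electronic energy, above the reactant at its lowest located minimum. Where the step ends, the calculation has a 0.2 kcal/mol reaction energy at ωB97M-V/def2-TZVP//B3LYP-D3(BJ)/def2-SVP in the gas phase, in electronic energy, between the reactant and the product, each at its lowest located minimum.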